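The same two molecules stand at the start of both paths: `COC(=O)[N-:5]/[N+:3](C)=[N:4]/C` and `Br[C:2]#[CH:6]`. The nitrogen molecule is an open chain of three nitrogen atoms. N5 carries the methoxycarbonyl group and a formal negative charge, N3 in the middle carries a methyl group and a formal positive charge, and N4 carries a methyl group and a double bond to N3. The other molecule is an alkyne with two distinct ends: C2 bears the bromine atom and C6 bears the hydrogen atom. Each end of the nitrogen chain must bond to one alkyne carbon, and there are two ways to pair them.

Path 1 is drawn as `COC(=O)[N-:5]/[N+:3](C)=[N:4]/C.Br[C:2]#[CH:6]>>COC(=O)[N:5]1[N:3](C)[N:4](C)[CH:6]=[C:2]1Br`. Here N4-C6 forms and N5-C2 forms. Read around the new ring, the atoms run N5, N3, N4, C6, C2, and back to N5, with the bromine atom on the ring carbon bonded to N5. Path 2 is drawn as `COC(=O)[N-:5]/[N+:3](C)=[N:4]/C.Br[C:2]#[CH:6]>>COC(=O)[N:5]1[N:3](C)[N:4](C)[C:2](Br)=[CH:6]1`. Here N4-C2 forms and N5-C6 forms. The ring now runs N5, N3, N4, C2, C6, and back to N5, with the bromine atom on the ring carbon bonded to N4. In both products N4-N3 drops to a single bond, and the triple bond of the alkyne has become a ring double bond. The methyl groups on N3 and N4 and the methoxycarbonyl group on N5 stay where they are. Both products are five-membered rings of three nitrogen and two carbon atoms, and they differ in the place of the bromine atom.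

Three questions are open. How long are the two new bonds at each transition state? How high is each barrier, and can the two be told apart? And what separates the two transition states and the two products?

In each transition state the reacting atoms form a ring of five atoms. By bond order is meant the Wiberg bond order in the IAO basis, at B3LYP-D3(BJ)/def2-SVP. Path 1 comes first: its saddle point shows 2.11 Å for N4-C6 and 2.30 Å for N5-C2 at the transition state of path 1, along with a synchronicity of 0.90 at the transition state of path 1. Path 2 pairs the atoms the other way round, and its optimised structure has 2.23 Å for N4-C2 and 2.18 Å for N5-C6 at the transition state of path 2, along with a synchronicity of 0.95 at the transition state of path 2.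

Now the energies. What follows is electronic energy at ωB97M-V/def2-TZVP on geometries from B3LYP-D3(BJ)/def2-SVP in the gas phase wherever nothing else is named, with each barrier counted from the separated molecules. In the calculation, the barrier in electronic energy above the separated molecules at ωB97M-V/def2-TZVP//B3LYP-D3(BJ)/def2-SVP in the gas phase on path 1, 11.7 kcal/mol, and that on path 2, 10.7 kcal/mol, are about the same. Set side by side, the barrier in electronic energy above the separated molecules at ωB97M-V/def2-TZVP//B3LYP-D3(BJ)/def2-SVP in the gas phase of path 2 and that of path 1 lie 1.0 kcal/mol apart, which counts as about the same. Path 2 and path 1 lie too close to name a winner.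

What of the transition states themselves? How far have the forming bonds come? The mean share of their change in bond order that the two forming bonds have made at the transition state of path 1, 27%, and that at the transition state of path 2, 28%, are about the same. Where do these structures stand along the reaction? The transition state is early in both paths. Within path 2, the two forming bonds can be set against each other: N5-C6 and N4-C2 are about equally far along at the transition state of path 2. And the two ring products? The reaction energy in electronic energy between the separate, relaxed molecules of the two sides at ωB97M-V/def2-TZVP//B3LYP-D3(BJ)/def2-SVP in the gas phase on path 1, -63.8 kcal/mol, is higher than that on path 2, -66.9 kcal/mol. A second pair of barriers remains: the barrier in electronic energy above the separated molecules at B3LYP-D3(BJ)/def2-SVP in the gas phase on path 1, 6.4 kcal/mol, and that on path 2, 5.6 kcal/mol, are about the same.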